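The bonds to be made and broken stand in the drawn reaction `C[Se:5]c1ccncc1.C[C:9](=[O:2])[O:3][OH:8]>>C[Se@@:5](c1ccncc1)=[O:8].C[C:9]([OH:2])=[O:3]`: Se5-O8 and H8-O2 are made, while O8-H8 and O8-O3 are broken.

As drawn, from left to right, this step is an oxidation of a selenide to the selenoxide by a peracid.

On the left, the selenide has a selenium atom, Se5, that carries a methyl group and a pyridine ring, a six-membered ring with one ring nitrogen, joined through the ring carbon opposite that nitrogen. Its partner is peracetic acid: the carbonyl carbon C9 bears a methyl group, a doubly bonded O2 and a singly bonded O3, and O3 is joined to O8, which carries H8. On the right stand the selenoxide and acetic acid. In the selenoxide, Se5 has three neighbours, O8 is drawn with a double bond to it, and the drawing specifies one configuration at this centre. H8 passes from O8 to O2, the hydroxyl oxygen of the acetic acid. C9-O2 drops to a single bond and O3-C9 rises to a double bond. O3 is the carbonyl oxygen of the acid.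

The energies are electronic, in the gas phase; one set of geometries, optimised at B3LYP-D3(BJ)/def2-SVP, serves both levels; a reaction energy is the difference between the separate, relaxed molecules of the two sides. From B3LYP/def2-SVP to B3LYP-D3(BJ)/def2-SVP this step's reaction energy goes from -21.5 kcal/mol to -22.4 kcal/mol: the reaction energy shifts by -0.9 kcal/mol. Within the class, over 36 counted steps, the same change of level shifts the reaction energy by -1.0 kcal/mol in the median, by -1.5 kcal/mol to -0.8 kcal/mol in eight of ten; this step is among those counted and lies inside that span. Given a further step of the class, take 1.0 kcal/mol off its reaction energy at B3LYP/def2-SVP to estimate the one at B3LYP-D3(BJ)/def2-SVP; 0.5 kcal/mol is the margin (how far that span reaches from its median); what the margin covers is the shift's spread among the counted steps, not the error of either level. This step by the rule: -21.5 kcal/mol less 1.0 kcal/mol comes to -22.5 kcal/mol; the calculation at B3LYP-D3(BJ)/def2-SVP has -22.4 kcal/mol, 0.1 kcal/mol away, inside the margin.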